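In the reaction `CC(C)[Si:9](C)(C)[N:3](C)[C:2](C)=[O:1]>>CC(C)[Si:9](C)(C)[O:1]/[C:2](C)=[N:3]/C`, the left-hand molecule is an acetamide whose nitrogen N3 carries three groups: a methyl group, the acetyl carbon C2 and the silicon atom Si9. The step drawn here, read from left to right, is a 1,3-shift of a silyl group from nitrogen to oxygen. Besides N3, Si9 bears two methyl groups and an isopropyl group, which makes four bonds at silicon, three of them to carbon. C2 bears a methyl group and, on the amide side, a double bond to O1, whose only partner is C2. Si9 passes from N3 to O1: the Si9-N3 bond breaks and the Si9-O1 bond forms. The right-hand molecule is a silyl imidate, in which O1 links Si9 to C2. Oxygen O1 has two partners on this side, and nitrogen N3 has two as well, C2 and its methyl group. The C2-O1 bond drops to a single bond, and the N3-C2 bond rises to a double bond. Across that double bond, the methyl group on N3 is drawn trans to O1. The two molecules are neutral isomers. By reaction energy is meant the difference between the reactant and the product, each at its lowest located minimum; both levels are run on one set of geometries, from B3LYP-D3(BJ)/def2-SVP; the comparison is of electronic energies in the gas phase. From B3LYP/def2-SVP to B3LYP-D3(BJ)/def2-SVP this step's reaction energy goes from 2.0 kcal/mol to 4.3 kcal/mol, a shift of +2.3 kcal/mol. In this class, with 198 steps counted, the same change of level shifts the reaction energy by +1.9 kcal/mol in the median, by +1.0 kcal/mol to +3.6 kcal/mol in eight of ten; among those counted, this step lies inside that span. With a further step of this class in hand, add 1.9 kcal/mol to its reaction energy at B3LYP/def2-SVP to estimate the one at B3LYP-D3(BJ)/def2-SVP, allowing 1.7 kcal/mol, as far as that span reaches from the median; what the margin covers is the shift's spread among the counted steps, not the error of either level. This step by the rule: 2.0 kcal/mol plus 1.9 kcal/mol comes to 3.9 kcal/mol, against 4.3 kcal/mol at B3LYP-D3(BJ)/def2-SVP; the two values lie 0.4 kcal/mol apart, inside the margin.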